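Here are the bonds to make and change, by atom label: `[CH2:1]=[N+:9]=[N-:6].C[Si](C)(C)[C:2]#[CH:3]>>C[Si](C)(C)[C:2]1=[CH:3][N:6]=[N:9][CH2:1]1`.

As drawn, from left to right, this step is a 1,3-dipolar cycloaddition of a diazo compound to an alkyne.

On the left stand two molecules. One is diazomethane, a chain of C1, N9 and N6, in which C1 is a methylene end, N9 carries the formal plus charge and N6 the formal minus charge. The other is trimethylsilylacetylene, with the triple bond C2-C3; C2 carries the trimethylsilyl group and C3 carries a hydrogen. On the right stands one molecule, a five-membered ring with no formal charges. The new bond C1-C2 joins the methylene carbon to the alkyne carbon that bears silicon. The new bond N6-C3 joins the terminal nitrogen to the alkyne carbon that bears hydrogen. C1-N9 drops to a single bond. C2-C3 is a triple bond on the left and a double bond in the ring on the right, where the trimethylsilyl group stands on a ring carbon bonded to the methylene carbon C1.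

A reaction energy here is the product side's energy less the reactant side's, taken between the separate, relaxed molecules of the two sides; the class is one in which two molecules become one; a single level serves throughout, B3LYP-D3(BJ)/def2-SVP in the gas phase, for geometries and harmonic frequencies too. In electronic energy the reaction energy is -49.8 kcal/mol, with zero-point energy -44.5 kcal/mol: this step's correction comes to +5.3 kcal/mol. The correction is a change in zero-point energy, the energy that every vibration keeps even at absolute zero: one molecule made from two has more vibrations than the two had together. Whatever the class, over 22,029 computed steps in which two molecules become one, the largest with 28 non-hydrogen atoms, the corrections centre on a median of +4.5 kcal/mol, with four in five between +3.4 kcal/mol and +5.6 kcal/mol; for a similar step of a class not counted here: add 4.5 kcal/mol to its electronic reaction energy; margin 1.1 kcal/mol. That margin comes from the classes counted, most of them cycloadditions, and holds less often outside them. Narrowed to this class (479 counted steps) the median correction is +4.5 kcal/mol and four in five fall between +3.7 kcal/mol and +5.4 kcal/mol; this step's own correction lies inside that range. To estimate the reaction energy with zero-point energy of a further step of this class, add 4.5 kcal/mol to its electronic reaction energy and allow 0.9 kcal/mol (how far that range reaches from its median); neither margin says how accurate a reaction energy is at this level: each measures the spread of the correction. The coarser rule, worked on this step, gives -45.3 kcal/mol where the calculation has -44.5 kcal/mol: 0.8 kcal/mol apart, inside the coarser rule's margin of 1.1 kcal/mol. By the class's median, -49.8 kcal/mol plus 4.5 kcal/mol, the estimate for this step is -45.3 kcal/mol: a gap of 0.8 kcal/mol to the computed -44.5 kcal/mol, inside the class's margin of 0.9 kcal/mol; of the two rules neither lands nearer.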